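`CO[C:5]([O:2][CH2:1][C:6](c1ccccc1)=[CH2:9])=[S:4]>>CO[C:5](=[O:2])[S:4][CH2:9][C:6](c1ccccc1)=[CH2:1]`

`CO[C:5]([O:2][CH2:1][C:6](c1cccc(C(F)(F)F)c1)=[CH2:9])=[S:4]>>CO[C:5](=[O:2])[S:4][CH2:9][C:6](c1cccc(C(F)(F)F)c1)=[CH2:1]`

The pair shown is made of two reactions of a single class: each time, from left to right as drawn, a [3,3] rearrangement of an O-allylic thiono compound to the S-allylic thiolo compound, drawn as one step.

Both the phenyl member and the 3-(trifluoromethyl)phenyl member have one set of labelled atoms, C1, O2, S4, C5, C6 and C9, and one set of bond changes. On the left-hand side of each reaction, C5 carries a methoxy group, a double bond to S4 and a single bond to O2. O2 is joined to the methylene carbon C1, C1 is joined to C6, and C6 has a double bond to the terminal methylene carbon C9. The right-hand side of each reaction is an isomer of its left-hand side, with the methoxy group still on C5. A new bond, S4-C9, stands there, and the O2-C1 bond is lost. C5-O2 rises to a double bond, and S4-C5 drops to a single bond. C1-C6 rises to a double bond, and C6-C9 drops to a single bond, which leaves C1 as the terminal methylene carbon and C9 as the methylene carbon joined to sulfur.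

The one changed group is the aromatic ring on C6: a phenyl group in the phenyl member, a 3-(trifluoromethyl)phenyl group in the 3-(trifluoromethyl)phenyl member. On each side that ring sits directly on C6, an atom whose bonds change. The trifluoromethyl group sits further off, on the ring, meta to the ring carbon bonded to C6.

One definition serves both members: right-hand side less left-hand side, taken between the reactant and the product, each at its lowest located minimum; the reaction energies compared are electronic ones, for the gas phase; lower means further towards the negative; at 1.0 kcal/mol or less apart, two reaction energies are too close to call; the same structures, those optimised at B3LYP-D3(BJ)/def2-SVP, are used at both levels.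

The phenyl member has a reaction energy of -15.3 kcal/mol at B3LYP-D3(BJ)/def2-SVP, the 3-(trifluoromethyl)phenyl member one of -18.5 kcal/mol: the 3-(trifluoromethyl)phenyl member is lower in reaction energy by 3.2 kcal/mol.

At B3LYP-D3(BJ)/def2-TZVP, -17.8 kcal/mol is computed as the reaction energy of the phenyl member, -20.8 kcal/mol as that of the 3-(trifluoromethyl)phenyl member: a difference of 3.0 kcal/mol, and the 3-(trifluoromethyl)phenyl member lies lower.

Run the 3-(trifluoromethyl)phenyl member's reaction forwards and the phenyl member's backwards, on paper: the energy of that exchange is the 3-(trifluoromethyl)phenyl member's reaction energy less the phenyl member's.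

As the level changes, the phenyl member's reaction energy shifts by -2.5 kcal/mol, the 3-(trifluoromethyl)phenyl member's by -2.3 kcal/mol; with its sign, the difference is -3.2 kcal/mol before and -3.0 kcal/mol after the change, 0.2 kcal/mol apart.

In this class, where 155 pairs of 135 reactions are counted, this change of level shifts a reaction energy by 2.5 kcal/mol and the difference within a pair by 0.4 kcal/mol, median sizes; in eight pairs out of ten the difference changes by at most 0.7 kcal/mol; for the 72 pairs that can be ranked at B3LYP-D3(BJ)/def2-SVP, the ranking at B3LYP-D3(BJ)/def2-TZVP is the same in 60, reversed in none and too close to call in 12; this pair is one of the pairs counted for the class.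

For a pair of the class that was not counted, the difference at B3LYP-D3(BJ)/def2-TZVP can be put equal to the one at B3LYP-D3(BJ)/def2-SVP, a rule that is off by 0.7 kcal/mol or less eight times out of ten; in 60 of the 72 ranked pairs the lower member stays the same; one reaction energy alone shifts by 2.5 kcal/mol in the median, at least double the 0.4 kcal/mol of a difference; whether either level is right in itself, these counts do not say.

Carried over unchanged, this pair's difference would be off by 0.2 kcal/mol, within the 0.7 kcal/mol allowed; the ranking is the same both times: the 3-(trifluoromethyl)phenyl member lies lower at B3LYP-D3(BJ)/def2-SVP and at B3LYP-D3(BJ)/def2-TZVP.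

How often such an estimate holds was counted on some computed cases of the class; for further cases it may hold less often.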